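A: Start at the reactant end, with every bond still as drawn. The molecule is `CN=C=C(C)N`, and with labels on the reacting atoms it is `CN=[C:4]=[C:8]([NH2:7])[CH3:3]`. C4 is the middle carbon of the cumulated chain, joined by double bonds to the nitrogen that bears a methyl group on one side and to C8 on the other. C8 carries the amino nitrogen N7 and the methyl carbon C3.

B: And the product end?

A: The product is `C/N=[C:4](/[C-:8]=[NH2+:7])[CH3:3]`. The methyl carbon C3 now stands on C4, and C8 keeps only C4 and N7 as neighbours. As drawn, C8 has a formal negative charge and N7 a formal positive one.

B: Then the list of changes is brief. C3-C4 forms and C3-C8 breaks. In the drawing, C8-N7 rises to a double bond and C8-C4 drops to a single bond. It is a shift of a methyl group from one carbon to its neighbour.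

A: Yes, and C3, C4 and C8 are the reacting atoms, which form a ring of three atoms at the transition state.

B: Then here are my questions. Where along the path does the transition state lie? At which points is each of the two bonds to C3 half changed? How high is the barrier? Does the path have one stage or several?

A: Two conventions are needed for that. For the bonds, by bond order is meant the Wiberg bond order in the IAO basis. For the energies, barriers are counted from the minimum at the reactant end of the path; unless something else is named they are given in electronic energy, in the gas phase, at B3LYP-D3(BJ)/def2-SVP.

B: Good. Walk along it, then. Near the start of the stretch in which the bonds change, I want the distance from C3 to each of its two carbon partners.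

A: In the calculation, 3% into the stretch of the path in which the bonds change, the electronic energy at B3LYP-D3(BJ)/def2-SVP in the gas phase stands at 22.9 kcal/mol above the minimum at the reactant end of the path; C3-C4 is 2.24 Å long (bond order 0.05), C3-C8 is 1.56 Å long (0.94).

B: Now go to the region of the top. What is there to look at?

A: The same two distances and bond orders, with C3 held between C4 and C8. There, 49% into that stretch the energy stands at 53.3 kcal/mol; C3-C4 is 1.95 Å long (bond order 0.38), C3-C8 is 1.91 Å long (0.51).

B: That point stands close to the summit. Where exactly is the saddle point?

A: On the computed path, the transition state lies at 53% of the stretch of the path in which the bonds change, and judged by how far the bond changes have come, the transition state is central.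

B: And the two bonds to C3, each on its own?

A: For the bond that breaks, C3-C8 is half changed at 49% of the stretch of the path in which the bonds change. For the new bond, C3-C4 is half changed at 57% of that stretch.

B: Is there a pause anywhere between the two ends?

A: As for the shape, the path runs in one stage.

B: That leaves the height.

A: The path's own summit corresponds to a barrier in electronic energy above the minimum at the reactant end of the path at B3LYP-D3(BJ)/def2-SVP in the gas phase that comes to 53.8 kcal/mol.

B: And with a second functional on the same geometries?

A: The single-point energies yield a barrier in electronic energy above the minimum at the reactant end of the path at ωB97M-V/def2-TZVP//B3LYP-D3(BJ)/def2-SVP in the gas phase that comes to 55.2 kcal/mol.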